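The reactant `O=CC1N[CH2:1][CH2:9][NH:5]1` is a saturated five-membered ring that holds two nitrogen atoms. The carbon between the two nitrogens carries a formyl group; the other two ring carbons, C1 and C9, are methylene groups joined to each other. C9 is bonded to N5, which bears one hydrogen, and C1 is bonded to the second ring nitrogen. The formyl group therefore sits two bonds away from either reacting carbon, and the only heteroatom directly on C9 is N5. With labels the step reads `O=CC1N[CH2:1][CH2:9][NH:5]1>>[H]/[C-:9]=[NH+:5]/C(C=O)N[CH3:1]`. The ring bond C9-C1 breaks, C9-H9 breaks, and C1-H9 forms, so H9 passes from one carbon to its neighbour while the ring opens. In the product `[H]/[C-:9]=[NH+:5]/C(C=O)N[CH3:1]` C1 has become a methyl group on its nitrogen, and C9 is drawn with one hydrogen, a formal negative charge and a double bond to a formally positive N5. The reacting atoms C9, C1 and H9 form a ring of three atoms at the transition state.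

A forecaster who saw only these structures reasoned as follows. The step should be a fragmentation that leaves a carbene centre at C9, and the forecaster expected that only the neighbouring amino nitrogen would stabilise that centre, the formyl group being too remote to help. Cleaving a bond between two saturated carbons while a hydrogen is carried across it should, on this view, cost a very large barrier, of the size the forecaster took to be typical for gas-phase fragmentations of saturated heterocycles to carbenes. The opened product was expected to lie high above the reactant, and from that the forecaster expected a late transition state. The ring bond should then be substantially stretched, and the new bond to H9 should be elongated but clearly forming.

The calculation was done at B3LYP-D3(BJ)/def2-SVP in the gas phase. The geometry of the saddle point comes first, and this level gives C1-H9 at 1.47 Å and C9-H9 at 1.24 Å and C9-C1 at 2.44 Å at the transition state. For reference, the ring bond starts from a C9-C1 distance of 1.54 Å at the reactant end of the path, and the new bond to the methyl group ends at a C1-H9 distance of 1.10 Å at the product end of the path. The bond orders address how much bonding remains: the saddle point has C9-C1 with a Wiberg bond order (IAO basis) of 0.35 at the transition state and C1-H9 with a Wiberg bond order (IAO basis) of 0.33. The bond to nitrogen responds as well, the same analysis giving C9-N5 with a Wiberg bond order (IAO basis) of 1.30. On the sequence of events, along the path C9-C1 changes before C1-H9, and along the path C9-C1 changes before C9-H9. The path runs in one stage. Averaged over the bonds, the model gives a mean progress of 44% over the three forming and breaking bonds (by Wiberg bond order) at the transition state, with a synchronicity of 0.77 at the transition state. The nature of the motion over the top is the next question: the saddle point has a single imaginary frequency of 807i cm-1, and C1-H9 makes up 71% of the motion in the imaginary mode. The charge at the future carbene centre can be followed too: the analysis starts with C9 carrying an IAO charge of -0.15 e at the reactant end of the path and then finds C9 carrying an IAO charge of -0.33 e at the transition state.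

With the geometry settled, the energies can be asked for. This level of theory gives a barrier of 72.1 kcal/mol in electronic energy above the minimum at the reactant end of the path. The ring opening as a whole comes with a reaction energy of 49.6 kcal/mol in electronic energy.

The guesses can now be taken one at a time. On the energy, the forecast of 78.0 kcal/mol for the barrier in electronic energy came out 5.9 kcal/mol too high. On the ring bond, the blind forecast of 2.10 Å for C9-C1 at the transition state came out 0.34 Å too short. On the new bond to hydrogen, the forecast of 1.40 Å for C1-H9 came out 0.07 Å too short, which counts as a hit. On the character of the saddle point, the blind forecast that the transition state would be late does not hold: this is a central transition state. On the same geometries the more reliable ωB97M-V/def2-TZVP gives this step a barrier of 80.9 kcal/mol.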